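The hydrogen member is `O=c1o[cH:3][cH:9][cH:1][c:7]1C(F)(F)F.[CH:8]#[CH:5]>>O=C1O[C@H:3]2[CH:9]=[CH:1][C@:7]1(C(F)(F)F)[CH:8]=[CH:5]2`, and the 2-pyridyl member is `O=c1o[cH:3][cH:9][cH:1][c:7]1C(F)(F)F.c1ccc([C:5]#[CH:8])nc1>>O=C1O[C@H:3]2[CH:9]=[CH:1][C@:7]1(C(F)(F)F)[CH:8]=[C:5]2c1ccccn1`. Each of the two reactions drawn here, read from left to right, is a Diels-Alder reaction of a 2-pyrone with an alkyne.

The single change between the two structures is the group on C5 of the alkyne: the hydrogen member carries a hydrogen atom there, and the 2-pyridyl member carries a pyridine ring bound through the ring carbon next to its nitrogen. C8 bears a hydrogen atom in both members. The other molecule is the same in both reactions: a pyrone, a six-membered unsaturated lactone whose ring runs from the ring oxygen through C3, C9, C1 and C7 to the carbonyl carbon. C7 bears a trifluoromethyl group. In both members two bonds form, C7-C8 and C3-C5, and no bond breaks. C9-C3 and C7-C1 each drop to a single bond, C1-C9 rises to a double bond, and C8-C5 drops to a double bond. The changed group sits directly on a reacting atom: C5 gains a bond to C3, the ring carbon attached to the ring oxygen. Each product is a bicyclic lactone with C3 and C7 as bridgeheads, linked by three bridges: the C1-C9 double bond, the C8-C5 double bond, and the oxygen and carbonyl carbon of the lactone. The pyridine ring of the 2-pyridyl member ends up on an alkene carbon of its product.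

Two barriers that lie 1.0 kcal/mol or less apart count as too close to call; for either member a barrier is the height above the separated molecules; no structure is optimised anew for the other kind of energy: geometries and harmonic frequencies are those of B3LYP-D3(BJ)/def2-SVP; the level and the medium stay the same throughout: B3LYP-D3(BJ)/def2-SVP, in the gas phase; a free energy here means 298.15 K and an ideal gas at 1 atm for every molecule; at the saddle point the two molecules move as one: of two molecules' translation and rotation only one molecule's is left, and the free energy counts that loss where the electronic energy does not. For the hydrogen member the barrier in electronic energy is 17.9 kcal/mol, for the 2-pyridyl member it is 13.9 kcal/mol; the gap is 4.0 kcal/mol, and the lower barrier is the 2-pyridyl member's. In free energy the calculation gives 29.7 kcal/mol for the hydrogen member and 27.6 kcal/mol for the 2-pyridyl member, a gap of 2.1 kcal/mol with the 2-pyridyl member as the lower. The change from electronic energy to free energy moves the hydrogen member's barrier by +11.8 kcal/mol and the 2-pyridyl member's by +13.7 kcal/mol; the gap, the 2-pyridyl member's barrier less the hydrogen member's, goes from -4.0 kcal/mol to -2.1 kcal/mol: a move of 1.9 kcal/mol. Taking the counted pairs of the class together, 533 pairs of 315 reactions, barriers move by 13.3 kcal/mol in the median, gaps by 0.6 kcal/mol, each taken without its sign; in eight of ten pairs the gap moves by 1.9 kcal/mol at most; the order that is called in electronic energy, in 344 pairs, stands in free energy in 265, is turned round in 4 and is too close to call in 75; the count holds this pair too. As for a further pair of this class, the gap in electronic energy carries over to free energy as it is, within 1.9 kcal/mol in eight cases of ten; against a gap's 0.6 kcal/mol, a barrier's own median move is 13.3 kcal/mol: twice as much or more; what is counted is how the change of the kind of energy carries through a pair, not the error of the harmonic treatment. For this pair the gap's move is 1.9 kcal/mol: within the 1.9 kcal/mol of eight in ten; the 2-pyridyl member has the lower barrier in electronic energy and in free energy alike: the order holds.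

How often such an estimate holds was counted on some computed cases of the class; for further cases it may hold less often.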